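`CO[C:5]1=[C:2](Cl)[CH2:9][O:3][C:7](=O)[CH2:8]1>>CO[C:5]([C:2](Cl)=[CH2:9])=[CH2:8].O=[C:7]=[O:3]`

`O=[N+]([O-])c1cccc([C:5]2=[C:2](Cl)[CH2:9][O:3][C:7](=O)[CH2:8]2)c1>>O=[C:7]=[O:3].O=[N+]([O-])c1cccc([C:5](=[CH2:8])[C:2](Cl)=[CH2:9])c1`

One class holds both reactions shown: taken from left to right as drawn, either one is a retro-hetero-Diels-Alder loss of carbon dioxide from a 3,6-dihydro-2-pyranone to a diene.

Same in both members: the left-hand side is one six-membered ring, running C5, C2, C9, O3, C7, C8, with chlorine on C2 and a carbonyl oxygen on C7. The right-hand side is two molecules. Carbon dioxide holds C7, its carbonyl oxygen and O3. The open-chain diene runs C8, C5, C2, C9, with methylene ends at C8 and C9.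

Bond changes, for both members at once: C8-C7 breaks and C9-O3 breaks, so the ring is gone. C8-C5 rises to a double bond, C2-C9 rises to a double bond, and O3-C7 rises to a double bond. C5-C2 drops to a single bond.

The one changed group sits on C5. In the methoxy member it is a methoxy group, bound to C5 through its oxygen. In the 3-nitrophenyl member it is a benzene ring bound to C5 through a ring carbon, with the nitro group meta to that attachment. On the left-hand side C5 is a ring carbon of the double bond; on the right-hand side it is an inner carbon of the diene. Either way the group stands directly on an atom whose bonds change. C8, an end of the lost C8-C7 bond, is a neighbour of C5. C9, an end of the lost C9-O3 bond, lies one atom further off, past C2.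

The four numbers rest on the structures optimised at B3LYP-D3(BJ)/def2-SVP; two reaction energies within 1.0 kcal/mol of each other are too close to call; otherwise the more negative one is named as the lower; the reaction energies compared are electronic ones, for the gas phase; a reaction energy is, for both members, the difference between the separate, relaxed molecules of the two sides, left-hand side subtracted from right-hand side.

At B3LYP/def2-SVP, -5.8 kcal/mol is computed as the reaction energy of the methoxy member, -1.2 kcal/mol as that of the 3-nitrophenyl member: the methoxy member is lower in reaction energy by 4.6 kcal/mol.

The methoxy member has a reaction energy of -1.4 kcal/mol at B3LYP-D3(BJ)/def2-SVP, the 3-nitrophenyl member one of 3.0 kcal/mol; the two differ by 4.4 kcal/mol, with the methoxy member the lower.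

On paper, the 3-nitrophenyl member's reaction forwards and the methoxy member's backwards add up to an exchange, whose energy is the 3-nitrophenyl member's reaction energy less the methoxy member's.

The shifts from B3LYP/def2-SVP to B3LYP-D3(BJ)/def2-SVP are +4.4 kcal/mol (the methoxy member) and +4.2 kcal/mol (the 3-nitrophenyl member); that takes the difference from +4.6 kcal/mol to +4.4 kcal/mol: a change of 0.2 kcal/mol.

From 306 reactions of this class 387 pairs were formed and counted: the median sizes are 4.5 kcal/mol for the shift of a reaction energy and 0.4 kcal/mol for the change of a difference; in eight pairs out of ten the change stays at 0.9 kcal/mol or less; 276 pairs can be ranked at B3LYP/def2-SVP, and at B3LYP-D3(BJ)/def2-SVP the ranking is unchanged in 258, reversed in none and lost, as too close, in 18; this pair was itself counted.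

If a further pair from the class is to be judged, the difference at B3LYP/def2-SVP is kept as the estimate at B3LYP-D3(BJ)/def2-SVP, with 0.9 kcal/mol either way covering eight cases out of ten; the ranking is kept in 258 of 276 ranked pairs; one reaction energy alone shifts by 4.5 kcal/mol in the median, at least double the 0.4 kcal/mol of a difference; whether either level is right in itself, these counts do not say.

For this pair the rule is off by 0.2 kcal/mol, a miss within the 0.9 kcal/mol that covers eight pairs in ten; and the methoxy member keeps the lower reaction energy from B3LYP/def2-SVP to B3LYP-D3(BJ)/def2-SVP.

How often such an estimate holds was counted on some computed cases of the class; for further cases it may hold less often.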